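Which bonds have to be made and broken in `F/[CH:5]=[CH:1]/[CH:4]=[CH2:9].C1CC1[CH:7]=[O:6]>>F[C@@H:5]1[CH:1]=[CH:4][CH2:9][C@H:7](C2CC2)[O:6]1`?

As drawn, from left to right, this step is a hetero-Diels-Alder reaction of a diene with a heterodienophile.

Two bonds form. C9-C7 forms, joining the methylene end of the diene to the aldehyde carbon, and C5-O6 forms, joining the fluorine-bearing end of the diene to the aldehyde oxygen. No bond breaks outright; the remaining changes are changes of order.

What are the two molecules? The diene `[CH2:9]=[CH:4]/[CH:1]=[CH:5]/F` is a chain of four carbons, C5, C1, C4 and C9, with double bonds between C5 and C1 and between C4 and C9, and a single bond between C1 and C4. Fluorine stands on C5, and each of C5, C1 and C4 also carries one hydrogen. The heterodienophile `[O:6]=[CH:7]C1CC1` is an aldehyde: C7 carries one hydrogen and a cyclopropyl group, and is doubly bonded to O6.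

Which orders change? C1-C5 drops to a single bond. C9-C4 drops to a single bond. C7-O6 drops to a single bond. C4-C1 rises to a double bond.

What is new in the product `F[C@@H:5]1[CH:1]=[CH:4][CH2:9][C@H:7](C2CC2)[O:6]1`? A six-membered ring of five carbons and one oxygen has closed, and its double bond lies between C1 and C4. C5 now bears fluorine and O6; C7 bears the cyclopropyl group, O6 and C9. Both are drawn as stereocentres.

What shape does the saddle point have? There the reacting atoms form a ring of six atoms, and the transition state is endo.

Barriers from the separated molecules, in electronic energy, in the gas phase, on geometries optimised at B3LYP-D3(BJ)/def2-SVP. 20.9 kcal/mol at B3LYP-D3(BJ)/def2-SVP, 24.3 kcal/mol at B3LYP-D3(BJ)/def2-TZVP: this step's barrier moves by +3.4 kcal/mol between the two. For that change the class's median is +3.9 kcal/mol over 638 steps computed alike; eight of ten lie between +3.0 kcal/mol and +4.9 kcal/mol; this step lies inside that span. The barrier at B3LYP-D3(BJ)/def2-SVP with the class's median added came within 1.0 kcal/mol of the barrier at B3LYP-D3(BJ)/def2-TZVP in eight of ten or more of these steps: allow for as much on a next step of the class. For this step the sum is 24.8 kcal/mol and the barrier at B3LYP-D3(BJ)/def2-TZVP 24.3 kcal/mol: 0.5 kcal/mol apart, within the allowance.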